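For the step `C[CH:3](C)[S:9][S@@:6](c1ccncc1)=[O:8]>>C[C:3](C)=[S:9].c1cc([S:6][OH:8])ccn1`, which bonds change, and how far does its barrier differ between two kinds of calculation on one set of geometries?

The bond H3-O8 has to be made, and the bonds H3-C3 and S9-S6 have to be broken.

As drawn, from left to right, this step is a syn elimination of a thiosulfinate over five centres, giving a thiocarbonyl compound and a sulfenic acid.

The reactant is one molecule, `C[CH:3](C)[S:9][S@:6](=[O:8])c1ccncc1`. Its reacting chain runs from C3 through S9 to S6. C3 is the central carbon of an isopropyl group, and it bears two methyl groups, H3 and S9. S6 is a stereocentre as drawn. It bears S9, a double bond to O8, and a pyridine ring, joined through the ring carbon opposite the ring nitrogen.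

Two molecules come out of the step. In `C[C:3](C)=[S:9]`, C3-S9 rises to a double bond, S9 is bound to C3 alone, and C3 bears the two methyl groups beside it. In `[OH:8][S:6]c1ccncc1`, the sulfenic acid, O8 bears the former H3 and is joined to S6 by a single bond.

Geometries from B3LYP-D3(BJ)/def2-SVP; on them electronic energies in the gas phase, barriers from the reactant at its lowest located minimum.

+1.2 kcal/mol: by so much this step's barrier moves from B3LYP/def2-SVP, 15.4 kcal/mol, to B3LYP-D3(BJ)/def2-SVP, 16.6 kcal/mol.

Of its class 96 steps are computed alike: for them that move has a median of +0.7 kcal/mol, and eight of ten lie between +0.1 kcal/mol and +1.9 kcal/mol: this step lies inside that span.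

The allowance is larger than the size of the class's median move, +0.7 kcal/mol, and carries more weight; on a next step computed alike the B3LYP/def2-SVP barrier and the class's median together estimate the barrier that B3LYP-D3(BJ)/def2-SVP would give, allowance 1.2 kcal/mol: it held in eight of ten or more of these steps.

By themselves this step's two barriers differ by 1.2 kcal/mol; once the median is added the distance is 0.5 kcal/mol (the sum: 16.1 kcal/mol): within the allowance.

None of the 96 steps counted is this step. A basis as small as def2-SVP describes oxidised sulfur poorly. On the same geometries the more reliable ωB97M-V/def2-TZVP gives this step a barrier of 29.3 kcal/mol.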